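The labelled reactant `FC(F)(F)[C:3]1=[CH:7][CH2:6]O[CH2:4]1` carries a trifluoromethyl group on C3, and the ring neighbour of C3, C4, is a methylene carbon bound to the ring oxygen. The reaction as drawn is `FC(F)(F)[C:3]1=[CH:7][CH2:6]O[CH2:4]1>>FC(F)(F)[c:3]1[cH:7][cH:6]o[cH:4]1.[H][H]`. As drawn, from left to right, this step is a loss of dihydrogen from a five-membered ring (a 1,4-elimination across the ring). The reactant is a dihydrofuran: its ring holds five atoms, in the sequence C3, C7, C6, the oxygen and C4, and its one carbon-carbon double bond joins C3 to C7. C3 bears the trifluoromethyl group and no hydrogen, and C7 bears one hydrogen. C6 and C4 are the two methylene carbons, one on each side of the ring oxygen. Each holds one named hydrogen, H6 on C6 and H4 on C4, beside a second hydrogen. The trifluoromethyl group therefore stands directly on a ring carbon bonded to C4, and C6 lies two bonds from C3, through C7. Two bonds to hydrogen break, H6-C6 and C4-H4, and one bond forms, H6-H4, which joins the two named atoms as dihydrogen. Within the ring, C6-C7 rises to a double bond and C3-C4 rises to a double bond, while C7-C3 drops to a single bond. The two carbon-oxygen bonds of the ring and the trifluoromethyl group are drawn alike on both sides. The product `FC(F)(F)[c:3]1[cH:7][cH:6]o[cH:4]1` is a furan in which C4 and C6 each bear one hydrogen. On geometries from B3LYP-D3(BJ)/def2-SVP throughout: electronic energies in the gas phase, with barriers from the reactant at its lowest located minimum. The barrier of this step: 53.0 kcal/mol at B3LYP/def2-SVP; 51.8 kcal/mol at B3LYP-D3(BJ)/def2-SVP; the move, -1.2 kcal/mol. The 159 steps of its class computed alike show -1.5 kcal/mol in the median for that change, eight of ten between -2.1 kcal/mol and -0.9 kcal/mol: this step lies inside that span. What to allow for on a next step of this class computed alike: 0.6 kcal/mol around the barrier at B3LYP/def2-SVP with the class's median added, as in eight of ten or more of these steps. This step's own sum, 51.5 kcal/mol, misses its barrier at B3LYP-D3(BJ)/def2-SVP by 0.3 kcal/mol: within the allowance; without the median added the miss is 1.2 kcal/mol; this step is itself among the 159 steps counted.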